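`C[N:7]1[C:3](=[O:6])[C:1](=[O:4])[C:2](C=O)=[C:5]1C(F)(F)F`

A methyl group sits on N7, a formyl group on C2 and a trifluoromethyl group on C5 in the five-membered ring of `C[N:7]1[C:3](=[O:6])[C:1](=[O:4])[C:2](C=O)=[C:5]1C(F)(F)F`; the ring also holds two neighbouring carbonyl carbons, C3 with O6 and C1 with O4, where C3 is bonded to N7 and C1 to C2. With its atoms labelled, the step as drawn is `C[N:7]1[C:3](=[O:6])[C:1](=[O:4])[C:2](C=O)=[C:5]1C(F)(F)F>>C/[N:7]=[C:5](\C(F)(F)F)[C:2](C=O)=[C:1]=[O:4].[C-:3]#[O+:6]`. The step drawn here, read from left to right, is a loss of carbon monoxide from a pyrrole-2,3-dione to an imidoylketene. One molecule stands on the left. The right side holds two: the open-chain `C/[N:7]=[C:5](/[C:2](=[C:1]=[O:4])C=O)C(F)(F)F` and carbon monoxide, `[C-:3]#[O+:6]`, drawn with a formal negative charge on C3 and a formal positive charge on O6. Two bonds break, N7-C3 and C3-C1, and both end at C3. This carbon leaves the ring with O6 attached, and the ring opens between N7 and C1. No bond forms between atoms that were unconnected on the left. C3-O6, a double bond in the ring, is drawn as a triple bond in carbon monoxide. N7-C5 rises to a double bond, which makes N7 the imine nitrogen of the open chain. C2-C5 drops to a single bond. C1-C2 rises to a double bond, and C1 becomes the central carbon of the ketene unit. Everything here is at B3LYP-D3(BJ)/def2-SVP in the gas phase, the geometries and harmonic frequencies too; the class is one in which one molecule becomes two; both reaction energies are taken between the separate, relaxed molecules of the two sides, the reactant side's energy being taken off the product side's. This step's reaction energy: 32.9 kcal/mol in electronic energy, 28.2 kcal/mol with zero-point energy; the correction is -4.7 kcal/mol. Zero-point energy is what vibrations hold even at absolute zero; one molecule ends as two, so some vibrations have turned into free motion, and the product side holds less zero-point energy. Over 8,144 computed steps of every class in which one molecule becomes two (up to 24 non-hydrogen atoms), the corrections have their median at -3.8 kcal/mol; -5.0 kcal/mol to -2.4 kcal/mol holds four in five; for a step whose class is not counted, that gives: electronic reaction energy less 3.8 kcal/mol, margin 1.4 kcal/mol. Within the class, over 226 counted steps, the correction has its median at -4.8 kcal/mol; -5.1 kcal/mol to -4.6 kcal/mol holds four of five; this step's own correction lies inside that range. To estimate the reaction energy with zero-point energy of a further step of this class, take 4.8 kcal/mol off its electronic reaction energy and allow 0.3 kcal/mol, as far as that range reaches from the median; it is the correction's spread that the margin measures: how accurate the reaction energy is at this level is another matter. The coarser rule, worked on this step, gives 29.1 kcal/mol where the calculation has 28.2 kcal/mol: 0.9 kcal/mol apart, inside the coarser rule's margin of 1.4 kcal/mol. The class's rule yields 32.9 kcal/mol less 4.8 kcal/mol, that is 28.1 kcal/mol, and leaves 0.1 kcal/mol to the computed 28.2 kcal/mol: inside the class's margin of 0.3 kcal/mol; on this step the class's rule is the closer of the two. This step's electronic reaction energy is better taken from ωB97M-V/def2-TZVP, which on the same geometries gives +22.3 kcal/mol.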